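`C[S@:5]([CH2:6][CH3:3])=[N:4]S(=O)(=O)Cc1ccccc1`

On the left of the reaction, sulfur S5 carries an ethyl group through C6 and also a methyl group, and the nitrogen N4 doubly bonded to it carries a benzylsulfonyl group: `C[S@:5]([CH2:6][CH3:3])=[N:4]S(=O)(=O)Cc1ccccc1>>[CH2:3]=[CH2:6].C[S:5][NH:4]S(=O)(=O)Cc1ccccc1`. The step drawn here, read from left to right, is a syn elimination of a sulfilimine over five centres, the nitrogen taking the beta hydrogen, giving an alkene and a sulfenamide.

The reactant `[CH3:3][CH2:6][S@@:5](C)=[N:4]S(=O)(=O)Cc1ccccc1` is one neutral molecule, a sulfilimine with S5 drawn as a stereocentre. In its ethyl group, C6 is the methylene carbon attached to S5, with two hydrogens of its own. C3 is the terminal methyl carbon, and H3 is one of its three hydrogens. No carbon substituent branches from this chain. The sulfonyl sulfur stands directly on N4, and the phenyl ring lies one methylene group beyond that sulfur. The five centres, in order along the chain as drawn, are N4, S5, C6, C3 and H3.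

The right side holds two molecules. One is the alkene `[CH2:3]=[CH2:6]`, made of C3 and C6, each now a methylene end. The other is the sulfenamide `C[S:5][NH:4]S(=O)(=O)Cc1ccccc1`, in which S5 bears the methyl group and N4 bears the former H3 and the benzylsulfonyl group. The new bond on the product side is H3-N4. Two bonds are gone: H3-C3 and C6-S5. C3-C6, single on the left, rises to a double bond on the right. The bond between sulfur and nitrogen, drawn double in the reactant, is drawn single in the sulfenamide, and the sulfur there carries no stereo mark.

Energies, geometries and harmonic frequencies alike come from B3LYP-D3(BJ)/def2-SVP, gas phase; for both reaction energies the reactant side's energy is taken off the product side's: a difference between the separate, relaxed molecules of the two sides; the class is one in which one molecule becomes two. The correction of this step is -3.0 kcal/mol: its reaction energy is 0.6 kcal/mol in electronic energy and -2.4 kcal/mol with zero-point energy. The correction is a change in zero-point energy, the energy that every vibration keeps even at absolute zero: two molecules made from one have fewer vibrations together than the one had. Whatever the class, over 8,144 computed steps in which one molecule becomes two, the largest with 24 non-hydrogen atoms, the correction has a median of -3.8 kcal/mol, and four in five lie between -5.0 kcal/mol and -2.4 kcal/mol; a step of an unknown class can go by this: take 3.8 kcal/mol off its electronic reaction energy, give or take 1.4 kcal/mol. Counting this class alone, 39 steps give a median correction of -2.9 kcal/mol, four in five between -3.1 kcal/mol and -2.3 kcal/mol; this step's own correction lies inside that range. The class's rule gives a further step's reaction energy with zero-point energy as its electronic reaction energy less 2.9 kcal/mol, give or take 0.6 kcal/mol, as far as that range reaches from the median; the margins told here describe the correction's spread, not the reaction energy's accuracy. Worked on this step, the rule by the count of molecules gives -3.2 kcal/mol; computed: -2.4 kcal/mol; 0.8 kcal/mol apart, inside the count's margin of 1.4 kcal/mol. The class's rule on this step: 0.6 kcal/mol less 2.9 kcal/mol gives -2.3 kcal/mol, 0.1 kcal/mol from the computed -2.4 kcal/mol, inside the class's margin of 0.6 kcal/mol; here the class's rule comes nearer. With the geometries unchanged, a better level, ωB97M-V/def2-TZVP, gives this step an electronic reaction energy of +6.0 kcal/mol. With zero-point energy that makes +3.0 kcal/mol, which is uphill, not downhill.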